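How much does the barrier of this step differ from one level of theory to another?

Start with the ring of atoms in which the bonds change, and read it off the reaction as drawn: `CO/[CH:1]=[CH:8]/[CH:5]=[CH2:3].N#Cc1cccc([CH:7]=[O:4])c1>>CO[C@@H:1]1[CH:8]=[CH:5][CH2:3][C@H:7](c2cccc(C#N)c2)[O:4]1`. At the saddle point the reacting atoms C1, C8, C5, C3, C7 and O4 form a ring of six atoms, and the shape is endo. As drawn, from left to right, this step is a hetero-Diels-Alder reaction of a diene with a heterodienophile.

Now walk around that ring on the structures. C1 carries the methoxy group, C3 is the methylene end of the diene, C7 is the carbon of the aldehyde group, and O4 is the oxygen of that group. Two bonds form, C3-C7 and C1-O4. C5-C8 rises to a double bond. C3-C5, C8-C1 and C7-O4 each drop to a single bond.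

Now to your question. The saddle point and the minima on both sides were optimised at B3LYP-D3(BJ)/def2-SVP, and every other level here is a single point on those geometries. Here the level is B3LYP-D3(BJ)/def2-SVP in the gas phase, energies are told in electronic energy and a barrier is measured from the separated molecules, save where something else is named. What does each other level do to the barrier, and what do the barriers themselves come to?

Take the shifts first, beginning with the levels that keep the functional name of the geometry's own level, one basis set after another. For the first of these, going from B3LYP-D3(BJ)/def2-SVP to B3LYP/6-31G(d)//B3LYP-D3(BJ)/def2-SVP, in electronic energy in the gas phase, raises the barrier, counted from the separated molecules, by 9.0 kcal/mol (this shift includes the effect of dropping the dispersion correction). For the second, going from B3LYP-D3(BJ)/def2-SVP to B3LYP/def2-SVP//B3LYP-D3(BJ)/def2-SVP, in electronic energy in the gas phase, raises the barrier, counted from the separated molecules, by 9.3 kcal/mol. For the third, going from B3LYP-D3(BJ)/def2-SVP to B3LYP-D3(BJ)/def2-TZVP//B3LYP-D3(BJ)/def2-SVP, in electronic energy in the gas phase, raises the barrier, counted from the separated molecules, by 3.6 kcal/mol.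

Two other functionals remain, and they share one basis set. With the first of them, going from B3LYP-D3(BJ)/def2-SVP to M06-2X/6-311+G(d,p)//B3LYP-D3(BJ)/def2-SVP, in electronic energy in the gas phase, raises the barrier, counted from the separated molecules, by 3.6 kcal/mol. With the second, going from B3LYP-D3(BJ)/def2-SVP to ωB97X-D/6-311+G(d,p)//B3LYP-D3(BJ)/def2-SVP, in electronic energy in the gas phase, raises the barrier, counted from the separated molecules, by 4.4 kcal/mol.

Now the barriers themselves, in the same order, with the geometry's own level at the head: the barrier in electronic energy above the separated molecules in the gas phase, always with the saddle point and the minima on both sides as optimised at B3LYP-D3(BJ)/def2-SVP, comes to 11.9 kcal/mol at B3LYP-D3(BJ)/def2-SVP, 20.9 kcal/mol at B3LYP/6-31G(d), 21.2 kcal/mol at B3LYP/def2-SVP, 15.5 kcal/mol at B3LYP-D3(BJ)/def2-TZVP, 15.5 kcal/mol at M06-2X/6-311+G(d,p) and 16.3 kcal/mol at ωB97X-D/6-311+G(d,p).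

What about the step as a whole, from the separate reactants to the separate product? The geometry's own level gives a -23.8 kcal/mol reaction energy in electronic energy between the separate, relaxed molecules of the two sides at B3LYP-D3(BJ)/def2-SVP in the gas phase. The first single point gives a -14.3 kcal/mol reaction energy in electronic energy between the separate, relaxed molecules of the two sides at B3LYP/6-31G(d)//B3LYP-D3(BJ)/def2-SVP in the gas phase. Next stands a -14.0 kcal/mol reaction energy in electronic energy between the separate, relaxed molecules of the two sides at B3LYP/def2-SVP//B3LYP-D3(BJ)/def2-SVP in the gas phase. The third single point gives a -17.3 kcal/mol reaction energy in electronic energy between the separate, relaxed molecules of the two sides at B3LYP-D3(BJ)/def2-TZVP//B3LYP-D3(BJ)/def2-SVP in the gas phase. The two other functionals give a -27.4 kcal/mol reaction energy in electronic energy between the separate, relaxed molecules of the two sides at M06-2X/6-311+G(d,p)//B3LYP-D3(BJ)/def2-SVP in the gas phase and a -25.5 kcal/mol reaction energy in electronic energy between the separate, relaxed molecules of the two sides at ωB97X-D/6-311+G(d,p)//B3LYP-D3(BJ)/def2-SVP in the gas phase.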